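`Fc1ccc([C:6]#[N+:7][CH2-:1])cc1.CC[C:3]#[CH:8]>>CC[C:3]1=[CH:8][C:6](c2ccc(F)cc2)=[N:7][CH2:1]1`

`Fc1ccc([C:6]#[N+:7][CH2-:1])cc1.CS[C:3]#[CH:8]>>CS[C:3]1=[CH:8][C:6](c2ccc(F)cc2)=[N:7][CH2:1]1`

The two reactions drawn here belong to one class: read from left to right, each is a 1,3-dipolar cycloaddition of a nitrile ylide to an alkyne.

The ethyl member and the methylthio member share one dipole, a nitrile ylide in which a methylene end, C1, carries the formal negative charge and is joined to N7, the formally positive nitrogen. N7 is triply bonded to C6, and C6 bears a para-fluorophenyl ring. The partner in each reaction is a terminal alkyne, with C8 as its hydrogen-bearing end and C3 as its inner carbon. Two bonds form, C6-C8 and C1-C3, and no bond breaks. C8-C3, a triple bond in the alkyne, is drawn as a double bond in the product, as is the carbon-nitrogen triple bond of the ylide. The one group that differs is the substituent on C3: an ethyl group in the ethyl member, and a methylthio group, attached through sulfur, in the methylthio member. It sits directly on a reacting atom, the alkyne carbon that takes up the new bond to C1. Each product is a neutral five-membered ring, closed through C1, C3, C8, C6 and N7, with the para-fluorophenyl ring on C6, a hydrogen on C8 and the varied group on C3.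

Two barriers that lie 1.0 kcal/mol or less apart count as too close to call; no structure is optimised anew for either level: the geometries are those of B3LYP-D3(BJ)/def2-SVP; for either member a barrier is the height above the separated molecules; every barrier below is an electronic energy in the gas phase.

At B3LYP/def2-SVP the calculation gives 12.6 kcal/mol for the ethyl member and 8.1 kcal/mol for the methylthio member; the methylthio member's is the lower by 4.5 kcal/mol.

For the ethyl member the barrier at B3LYP-D3(BJ)/def2-SVP is 7.1 kcal/mol, for the methylthio member it is 2.3 kcal/mol, a gap of 4.8 kcal/mol with the methylthio member as the lower.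

From B3LYP/def2-SVP to B3LYP-D3(BJ)/def2-SVP the ethyl member's barrier moves by -5.5 kcal/mol and the methylthio member's by -5.8 kcal/mol; the methylthio member's barrier less the ethyl member's makes a gap of -4.5 kcal/mol before the change and of -4.8 kcal/mol after, a move of 0.3 kcal/mol.

With 242 pairs of 245 reactions of this class counted, barriers move by 5.9 kcal/mol in the median, gaps by 0.7 kcal/mol, each taken without its sign; in eight of ten pairs the gap moves by 2.1 kcal/mol at most; of the 137 pairs with a called gap at B3LYP/def2-SVP the order is the same at B3LYP-D3(BJ)/def2-SVP for 104, the other way round for 15 and too close to call for 18; this pair is among those counted.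

Where a further pair of the class comes in, take the gap at B3LYP/def2-SVP as the estimate of the gap at B3LYP-D3(BJ)/def2-SVP, usually to within 2.1 kcal/mol; against a gap's 0.7 kcal/mol, a barrier's own median move is 5.9 kcal/mol: twice as much or more; none of these numbers says how accurate either level is.

This pair's gap moves by 0.3 kcal/mol, within the allowance of 2.1 kcal/mol; the methylthio member has the lower barrier at B3LYP/def2-SVP and at B3LYP-D3(BJ)/def2-SVP alike: the order holds.

How often such an estimate holds was counted on some computed cases of the class; for further cases it may hold less often.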